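`O=[C:1]1[CH2:5][C@@:8](c2ccccn2)(C(F)(F)F)[O:6]1`

I start with the drawing and nothing else. The reactant is a four-membered ring with one oxygen in it. C1 carries a carbonyl oxygen outside the ring and is bonded to the ring oxygen O6. C5, next to C1, is a methylene. C8 closes the ring between C5 and O6, and it bears two groups: a trifluoromethyl group and a pyridine ring, joined through the carbon beside its nitrogen.

The step as drawn runs `O=[C:1]1[CH2:5][C@@:8](c2ccccn2)(C(F)(F)F)[O:6]1>>O=[C:1]=[CH2:5].FC(F)(F)[C:8](c1ccccn1)=[O:6]`. The step drawn here, read from left to right, is a [2+2] cycloreversion of a beta-lactone to a ketene and a carbonyl compound.

I read off the bonds. C5-C8 breaks. O6-C1 breaks. C5-C1 rises to a double bond, and C8-O6 rises to a double bond. One fragment is the ketene. The other is the carbonyl compound, with the trifluoromethyl group and the pyridine ring still on C8.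

Now the open questions. How high is the saddle point between these two ends? And when I say "the barrier", which number do I mean? One saddle point carries several numbers, so I fix my terms: unless something else is named, an energy here is an electronic energy at ωB97M-V/def2-TZVP on geometries from B3LYP-D3(BJ)/def2-SVP in the gas phase, and a barrier is counted from the reactant at its lowest located minimum.

I begin with the bare electronic energy. The step has a barrier in electronic energy above the reactant at its lowest located minimum at ωB97M-V/def2-TZVP//B3LYP-D3(BJ)/def2-SVP in the gas phase that comes to 59.4 kcal/mol.

Zero-point energy is my next stop. The same saddle point carries a barrier in electronic energy with zero-point energy above the reactant at its lowest located minimum at ωB97M-V/def2-TZVP//B3LYP-D3(BJ)/def2-SVP in the gas phase that comes to 56.5 kcal/mol.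

I move on to enthalpy. Here the step shows a barrier in enthalpy above the reactant at its lowest located minimum at ωB97M-V/def2-TZVP//B3LYP-D3(BJ)/def2-SVP in the gas phase that comes to 56.9 kcal/mol.

Free energy comes next, with every mode treated harmonically. I write down a barrier in free energy (harmonic, 1 atm) above the reactant at its lowest located minimum at ωB97M-V/def2-TZVP//B3LYP-D3(BJ)/def2-SVP in the gas phase that comes to 56.3 kcal/mol.

In the treatment after Grimme, each vibration's entropy lies between that of a harmonic oscillator and that of a free rotor, the softer vibration sitting closer to the rotor, while zero-point energy and enthalpy stay harmonic. With that treatment I note a barrier in free energy (low modes after Grimme, 1 atm) above the reactant at its lowest located minimum at ωB97M-V/def2-TZVP//B3LYP-D3(BJ)/def2-SVP in the gas phase that comes to 56.0 kcal/mol.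

One setting remains, the standard state. I switch it and take the harmonic case again, which gives a barrier in free energy (harmonic, 1 M) above the reactant at its lowest located minimum at ωB97M-V/def2-TZVP//B3LYP-D3(BJ)/def2-SVP in the gas phase that comes to 56.3 kcal/mol. The Grimme treatment in that state gives a barrier in free energy (low modes after Grimme, 1 M) above the reactant at its lowest located minimum at ωB97M-V/def2-TZVP//B3LYP-D3(BJ)/def2-SVP in the gas phase that comes to 56.0 kcal/mol.

That settles the barriers, and I turn to where the step leads. The step has a reaction energy in electronic energy between the minima at the two ends of the path at ωB97M-V/def2-TZVP//B3LYP-D3(BJ)/def2-SVP in the gas phase that comes to 30.4 kcal/mol. The calculation also gives a reaction energy in electronic energy between the minima at the two ends of the path at B3LYP-D3(BJ)/def2-SVP in the gas phase that comes to 27.1 kcal/mol.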